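Reading the reactant `N/[N:2]=[N:8]/[CH:6]=[CH:9]\O` as drawn: a chain of three nitrogens and two carbons, capped by oxygen. N2 carries an amino group and is double-bonded to N8. N8 is singly bonded to C6, and C6 is double-bonded to C9, which carries the hydroxyl group. So the reacting atoms N2, N8, C6 and C9 make up a chain of two double bonds with a single bond between them, with the amino group on one terminus and the hydroxyl group on the other.

The product is `N[N:2]1[N:8]=[CH:6][CH:9]1O`, a four-membered ring as drawn. One bond forms: C9-N2 closes the chain end to end. Inside the chain the double bonds shift: C9-C6 drops to a single bond, C6-N8 rises to a double bond, and N2-N8 drops to a single bond. The amino group stays on N2 and the hydroxyl group stays on C9, and these two atoms are now direct neighbours. At the saddle point the reacting atoms form a ring of four atoms.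

The saddle point and the minima on both sides were optimised at B3LYP-D3(BJ)/def2-SVP; the two further levels are single points on those geometries. Questions for myself: how high is the barrier to this closure, and by how much does that number differ from level to level? What does the energy difference between open chain and ring come to at each level?

Convention for the notes: unless something else is named, an energy here is an electronic energy at B3LYP-D3(BJ)/def2-SVP in the gas phase, and a barrier is counted from the minimum at the reactant end of the path.

Shifts come ahead of the absolute values. For the closure of the chain, going from B3LYP-D3(BJ)/def2-SVP to M06-2X/def2-TZVP//B3LYP-D3(BJ)/def2-SVP, in electronic energy in the gas phase, moves the barrier, counted from the minimum at the reactant end of the path, by 0.8 kcal/mol, which counts as about the same. For the other single-point level, going from B3LYP-D3(BJ)/def2-SVP to ωB97M-V/def2-TZVP//B3LYP-D3(BJ)/def2-SVP, in electronic energy in the gas phase, lowers the barrier, counted from the minimum at the reactant end of the path, by 2.4 kcal/mol.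

Now the barriers themselves, in the same order of levels. In the calculation, the barrier in electronic energy above the minimum at the reactant end of the path in the gas phase, always with the saddle point and the minima on both sides as optimised at B3LYP-D3(BJ)/def2-SVP, comes to 49.6 kcal/mol at B3LYP-D3(BJ)/def2-SVP, 48.8 kcal/mol at M06-2X/def2-TZVP and 47.2 kcal/mol at ωB97M-V/def2-TZVP.

The reaction energies get their own paragraph. Starting with the geometry's own level, the calculation finds a reaction energy of 32.7 kcal/mol in electronic energy between the minima at the two ends of the path at B3LYP-D3(BJ)/def2-SVP in the gas phase. The single points on the same minima then yield a reaction energy of 25.0 kcal/mol in electronic energy between the minima at the two ends of the path at M06-2X/def2-TZVP//B3LYP-D3(BJ)/def2-SVP in the gas phase. The remaining entry for the ring closure is a reaction energy of 23.4 kcal/mol in electronic energy between the minima at the two ends of the path at ωB97M-V/def2-TZVP//B3LYP-D3(BJ)/def2-SVP in the gas phase.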